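`Cl[C:4]#[N+:7][N-:8]c1ccccc1.C[CH:5]=[CH2:3]`

Take two bonds, C4-C5 and N8-C3, and find their atoms in this drawing: `Cl[C:4]#[N+:7][N-:8]c1ccccc1.C[CH:5]=[CH2:3]>>C[C@H:5]1[C:4](Cl)=[N:7][N:8](c2ccccc2)[CH2:3]1`. As drawn, from left to right, this step is a 1,3-dipolar cycloaddition of a nitrile imine to an alkene.

What do you have on the left? Two molecules. The nitrile imine is an open chain of C4, N7 and N8, with a triple bond from C4 to N7, a formal plus charge on N7 and a formal minus charge on N8. Its partner is propene, whose double bond runs between C5 and C3.

And on the right? One molecule, with a five-membered ring of three carbons and two neighbouring nitrogens, and with no formal charges.

Which atoms meet? At one end of the chain, C4 takes up C5: C4-C5 forms. At the other end, N8 takes up C3: N8-C3 forms. Does any link between two atoms vanish altogether? None does. C5-C3 drops to a single bond, and the carbon-nitrogen triple bond of the chain is drawn as a double bond in the product.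

What sits at these atoms? C4 carries the chlorine and N8 the phenyl ring. C5 is the alkene carbon with the methyl group, and C3 is the methylene end, so you find the methyl-bearing carbon bonded to the chlorine-bearing carbon, and the methylene carbon bonded to the phenyl-bearing nitrogen. C5 is a stereocentre in the product, and the drawing gives one configuration of it.

Everything here is at B3LYP-D3(BJ)/def2-SVP in the gas phase, the geometries and harmonic frequencies too; for both reaction energies the reactant side's energy is taken off the product side's: a difference between the separate, relaxed molecules of the two sides; in this class two molecules become one. The correction of this step is +5.1 kcal/mol: its reaction energy is -71.2 kcal/mol in electronic energy and -66.1 kcal/mol with zero-point energy. Joining two molecules into one turns part of their free motion into vibrations; each vibration holds zero-point energy even at absolute zero, and the product side carries more of that energy. Leaving the class aside and counting all 22,029 computed steps in which two molecules become one, none larger than 28 non-hydrogen atoms, the middle one of the corrections is +4.5 kcal/mol; four in five stay between +3.4 kcal/mol and +5.6 kcal/mol; a step of an unknown class can go by this: add 4.5 kcal/mol to its electronic reaction energy, give or take 1.1 kcal/mol. That margin comes from the classes counted, most of them cycloadditions, and holds less often outside them. In this one class 324 steps are counted: median correction +5.7 kcal/mol, four fifths of them between +4.5 kcal/mol and +6.3 kcal/mol; this step lies inside that range. With the class known, add 5.7 kcal/mol to a further step's electronic reaction energy to get the one with zero-point energy, with a margin of 1.2 kcal/mol, as far as that range reaches from the median; a margin here is on the correction alone, not on the reaction energy's own accuracy. For this step the count of molecules alone leads to -66.7 kcal/mol, the calculation to -66.1 kcal/mol: a gap of 0.6 kcal/mol, inside the count's margin of 1.1 kcal/mol. The class's rule on this step: -71.2 kcal/mol plus 5.7 kcal/mol gives -65.5 kcal/mol, 0.6 kcal/mol from the computed -66.1 kcal/mol, inside the class's margin of 1.2 kcal/mol; on this step neither rule is the closer.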